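What can be trusted before any number appears? The structures, so start there: `F[C:5]([CH:3]=[CH2:6])=[CH2:4].CC/[CH:1]=[CH:2]/C=O>>CC[C@@H:1]1[CH2:6][CH:3]=[C:5](F)[CH2:4][C@H:2]1C=O`. In the fluorinated molecule, the fluorine sits on C5, which is bonded to both C3 and C4. In the other molecule, an ethyl group sits on C1 and an aldehyde group on C2. The drawn product is a six-membered ring with C2 bonded to C4 and C1 bonded to C6. C6-C1 and C4-C2 are the two new bonds. C3-C5 rises to a double bond, while C6-C3, C5-C4 and C1-C2 each drop to a single bond.

The step drawn here, read from left to right, is a Diels-Alder reaction.

What might the substituents do to the climb? From the structures one would expect the aldehyde group on C2 to be the real activator, lowering the acceptor orbital of its alkene. The forecaster reasoned that the fluorine on C5 would polarize its molecule only slightly. It thought the ethyl group on C1 would raise the barrier somewhat. The forecaster reasoned that trading two pi bonds for two sigma bonds should make the reaction strongly downhill, and that the adjacent substituents on the new ring would cost it a small penalty.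

How high is the climb, and measured how? The level is ωB97M-V/def2-TZVP//B3LYP-D3(BJ)/def2-SVP in the gas phase and the energies are given in electronic energy, unless something else is named; a barrier is counted from the separated molecules. The calculation arrives at a barrier in electronic energy above the separated molecules at ωB97M-V/def2-TZVP//B3LYP-D3(BJ)/def2-SVP in the gas phase that comes to 21.0 kcal/mol. The blind forecast of 21.5 kcal/mol for the barrier in electronic energy above the separated molecules at ωB97M-V/def2-TZVP//B3LYP-D3(BJ)/def2-SVP in the gas phase lies 0.5 kcal/mol over the calculated value and counts as a hit.

Is that one number enough? A sceptic next lets the nuclei vibrate, and this saddle point then shows a barrier in electronic energy with zero-point energy above the separated molecules at ωB97M-V/def2-TZVP//B3LYP-D3(BJ)/def2-SVP in the gas phase that comes to 22.7 kcal/mol. With thermal terms included, the entry becomes a barrier in enthalpy above the separated molecules at ωB97M-V/def2-TZVP//B3LYP-D3(BJ)/def2-SVP in the gas phase that comes to 21.9 kcal/mol.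

The free energy of activation is the difference in Gibbs free energy between the saddle point and the starting molecules, the quantity that enters the rate of the step. For this step the calculation reaches a barrier in free energy (harmonic, 1 atm) above the separated molecules at ωB97M-V/def2-TZVP//B3LYP-D3(BJ)/def2-SVP in the gas phase that comes to 35.8 kcal/mol. Another handling of the soft vibrations yields a barrier in free energy (low modes after Grimme, 1 atm) above the separated molecules at ωB97M-V/def2-TZVP//B3LYP-D3(BJ)/def2-SVP in the gas phase that comes to 36.3 kcal/mol. Does the reference state matter as well? Its change brings a barrier in free energy (harmonic, 1 M) above the separated molecules at ωB97M-V/def2-TZVP//B3LYP-D3(BJ)/def2-SVP in the gas phase that comes to 33.9 kcal/mol, and, with the soft vibrations handled the other way, a barrier in free energy (low modes after Grimme, 1 M) above the separated molecules at ωB97M-V/def2-TZVP//B3LYP-D3(BJ)/def2-SVP in the gas phase that comes to 34.4 kcal/mol.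

What if the method is questioned while the structures stay fixed? Keeping the structures of the saddle point and of the minima on both sides as B3LYP-D3(BJ)/def2-SVP gave them, the barrier in electronic energy above the separated molecules in the gas phase is 14.2 kcal/mol at B3LYP-D3(BJ)/def2-SVP, 18.3 kcal/mol at M06-2X/6-311+G(d,p), 16.2 kcal/mol at M06-2X/6-31G(d), 21.2 kcal/mol at ωB97X-D/def2-TZVP and 21.0 kcal/mol at ωB97M-V/def2-TZVP. How far does each entry sit from the method that produced the geometries? Going from B3LYP-D3(BJ)/def2-SVP to M06-2X/6-31G(d)//B3LYP-D3(BJ)/def2-SVP, in electronic energy in the gas phase, raises the barrier, counted from the separated molecules, by 2.0 kcal/mol. Likewise, going from B3LYP-D3(BJ)/def2-SVP to M06-2X/6-311+G(d,p)//B3LYP-D3(BJ)/def2-SVP, in electronic energy in the gas phase, raises the barrier, counted from the separated molecules, by 4.1 kcal/mol. Finally, going from B3LYP-D3(BJ)/def2-SVP to ωB97X-D/def2-TZVP//B3LYP-D3(BJ)/def2-SVP, in electronic energy in the gas phase, raises the barrier, counted from the separated molecules, by 7.0 kcal/mol.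

The surroundings remain to be tested. Going from the gas phase to a conductor-like polarizable continuum model of toluene at B3LYP-D3(BJ)/def2-SVP, in electronic energy, moves the barrier, counted from the separated molecules, by 0.7 kcal/mol, which counts as about the same. Likewise, going from the gas phase to the SMD (solvation model based on density) continuum model of toluene at B3LYP-D3(BJ)/def2-SVP, in electronic energy, moves the barrier, counted from the separated molecules, by 1.0 kcal/mol, which counts as about the same. For the other medium, going from the gas phase to a conductor-like polarizable continuum model of acetonitrile at B3LYP-D3(BJ)/def2-SVP, in electronic energy, raises the barrier, counted from the separated molecules, by 1.4 kcal/mol. Its second model gives a parallel entry: going from the gas phase to the SMD (solvation model based on density) continuum model of acetonitrile at B3LYP-D3(BJ)/def2-SVP, in electronic energy, raises the barrier, counted from the separated molecules, by 1.2 kcal/mol.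

Where does the step lead? The path ends with a reaction energy of -41.9 kcal/mol in electronic energy between the minima at the two ends of the path at ωB97M-V/def2-TZVP//B3LYP-D3(BJ)/def2-SVP in the gas phase. Beside it stands a reaction energy of -38.7 kcal/mol in electronic energy between the minima at the two ends of the path at B3LYP-D3(BJ)/def2-SVP in the gas phase. A further count gives a reaction energy of -42.5 kcal/mol in electronic energy between the separate, relaxed molecules of the two sides at ωB97M-V/def2-TZVP//B3LYP-D3(BJ)/def2-SVP in the gas phase. The blind forecast of -36.0 kcal/mol for the reaction energy in electronic energy between the separate, relaxed molecules of the two sides at ωB97M-V/def2-TZVP//B3LYP-D3(BJ)/def2-SVP in the gas phase lies 6.5 kcal/mol over the calculated value.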